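The question is which bonds change in `O=[c:8]1[o:9][n:7][c:2]([CH2:1]CCc2ccccc2)[o:4]1>>O=[C:8]=[O:9].c1ccc(CC[CH2:1][N:7]=[C:2]=[O:4])cc1`, in what sequence, where the transition state lies and how high it stands.

C1-N7 forms, while C1-C2, N7-O9 and C8-O4 break. The reactant contains a five-membered ring. That ring runs C2, O4, C8, O9, N7 and back to C2. C8 carries a carbonyl oxygen outside the ring, and C2 carries C1, the methylene end of a chain of three carbons that ends in a phenyl ring. O4 and O9 are both bonded to C8 and N7 is bonded to O9, so C8-O4 and N7-O9 break and open the ring in two places. C1 therefore has to leave C2 and attach to N7. C8 departs with O9 and its carbonyl oxygen as carbon dioxide, and C2 stays joined to O4 and N7 in the isocyanate. In the drawn products O9-C8 and C2-O4 are double bonds. The step drawn here, read from left to right, is a loss of carbon dioxide from a dioxazolone to an isocyanate (the Lossen type).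

Two conventions apply to all that comes next. By bond order is meant the Wiberg bond order in the IAO basis. The level is B3LYP-D3(BJ)/def2-SVP in the gas phase and the energies are given in electronic energy, unless something else is named; a barrier is counted from the minimum at the reactant end of the path.

Four atoms deserve attention on the way from the ring: C1 and N7 for the new bond, O9 and O4 for the two ring bonds that break. Start with C1, N7, O9 and O4: 3% into the stretch of the path in which the bonds change, the electronic energy at B3LYP-D3(BJ)/def2-SVP in the gas phase stands at 9.0 kcal/mol above the minimum at the reactant end of the path; C1-N7 is 2.41 Å long (bond order 0.01), C1-C2 is 1.51 Å long (1.00), N7-O9 is 1.47 Å long (0.93), C8-O4 is 1.58 Å long (0.77).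

Between the ring and the two products the path passes a transition state. Where does the transition state lie? The transition state comes at 39% of the stretch of the path in which the bonds change. Judged by how far the bond changes have come, the transition state is central. How high does it stand? The calculation gives a 38.7 kcal/mol barrier in electronic energy above the minimum at the reactant end of the path at B3LYP-D3(BJ)/def2-SVP in the gas phase. Beside it stands a 42.8 kcal/mol barrier in electronic energy above the minimum at the reactant end of the path at ωB97M-V/def2-TZVP//B3LYP-D3(BJ)/def2-SVP in the gas phase.

The two ring bonds and the two bonds at C1 remain to be compared. Do the bonds change together or one after the other? Along the path C1-N7 lags behind C8-O4, and along the path C1-C2 lags behind N7-O9. Along the path the bonds change in one stage. How do these bonds stand at the transition state? At the transition state, C8-O4 is further along than C1-N7. N7-O9 is further along than C1-C2 at the transition state.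

Now return to C1 and its two partners, C2 and N7, and to the ring atoms O9 and O4: 76% into the stretch of the path in which the bonds change, the electronic energy at B3LYP-D3(BJ)/def2-SVP in the gas phase stands at 11.1 kcal/mol above the minimum at the reactant end of the path; C1-N7 is 1.82 Å long (bond order 0.62), C1-C2 is 1.88 Å long (0.27), N7-O9 is 2.48 Å long (0.01), C8-O4 is 2.54 Å long (0.02). At 76% of that stretch the path is not yet at its end: the energy there lies 53.4 kcal/mol above the minimum at the product end of the path. The step has a reaction energy of -42.3 kcal/mol in electronic energy between the minima at the two ends of the path at B3LYP-D3(BJ)/def2-SVP in the gas phase.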